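Start with the bonds that have to be made and broken, and read them off this reaction: `C[Si](C)(C)C[C@@H:8]1[CH:9]=[CH:1][CH2:7][O:3][S@@:4]1=O>>C[Si](C)(C)C/[CH:8]=[CH:9]/[CH:1]=[CH2:7].O=[S:4]=[O:3]`. The step drawn here, read from left to right, is a retro-hetero-Diels-Alder loss of sulfur dioxide from a sultine to a diene.

Which bonds have to go? There are two, C8-S4 and C7-O3. And which have to be made? As drawn, no bond forms between atoms that were apart; every other change is a change of order on a bond already there.

To see this, walk round the ring of the sultine `C[Si](C)(C)C[C@@H:8]1[CH:9]=[CH:1][CH2:7][O:3][S@@:4]1=O`. You meet six atoms: C8, C9, C1, C7, O3 and S4, and S4 is bonded back to C8. C9 and C1 share the one carbon-carbon double bond of the ring. C7 is a methylene group between C1 and O3. O3 is the ring oxygen, singly bonded to S4. S4 also carries a second oxygen outside the ring, doubly bonded, and it keeps that oxygen all through the step.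

Now go round once again and mark each change. C8-S4 breaks. C8-C9 rises to a double bond. C9-C1 drops to a single bond. C1-C7 rises to a double bond. C7-O3 breaks. O3-S4 rises to a double bond.

What leaves? S4 with its two oxygens, the sulfur dioxide `O=S=O`. What stays behind? The diene `[CH2:7]=[CH:1]/[CH:9]=[CH:8]/C[Si](C)(C)C`, whose four-carbon chain runs C8, C9, C1, C7.

What does this sultine carry at the reacting atoms, beyond the ring itself? C8 bears a hydrogen and a trimethylsilylmethyl group: a methylene group links C8 to silicon, and the silicon holds three methyl groups. The silicon is therefore one carbon away from C8 and is itself no reacting atom. C9 and C1 each bear one hydrogen. C7 bears two hydrogens and ends as the methylene end of the diene.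

And the stereochemistry as drawn? C8 and S4 are both stereocentres in the sultine, and neither remains one in the products. The C8-C9 double bond of the diene is drawn trans, with the trimethylsilylmethyl group on C8 across from C1 on C9.

At the saddle point the reacting atoms form a ring of six atoms, and its shape is endo.

Energies are electronic, at B3LYP-D3(BJ)/def2-SVP in the gas phase, counted from the minimum at the reactant end of the path; how far a bond has come means the share made of its change in Wiberg bond order between the path's two ends. The barrier comes to 19.8 kcal/mol, the reaction energy to +6.7 kcal/mol. At the saddle point C8-S4 measures 2.39 Å (bond order 0.36) and C7-O3 measures 1.85 Å (bond order 0.49). There the two breaking bonds have come 54% of their way on the mean; in its class, 134 steps computed alike, the median is 55% and eight of ten lie between 52% and 57%: this step lies inside that span. Of these steps the half with a reaction energy of +6.8 kcal/mol or under has its saddle points at a median of 54%, the other half at 56%: in this class the bonds have come less far at the saddle points of the less uphill steps; this step is of the less uphill half. Beside two other classes computed alike, from the most downhill on, each with its median reaction energy and the median of how far the bonds have come at its saddle points: a 1,3-dipolar cycloaddition of an azomethine ylide to an alkyne, 127 steps: -67.6 kcal/mol, 21%; an uncatalysed four-centre hydrosilylation of carbon dioxide, 43 steps: -12.1 kcal/mol, 49%; this step's class, 134 steps: +6.8 kcal/mol, 55%. A next step of this step's class has 3 points to allow for around the class's median: eight of ten or more of its steps keep within that; less far the less uphill that next step is.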